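The bonds that have to break in `C[C@@H:6]1[CH2:7][O:4][C:9]1=O>>C[CH:6]=[C:9]=O.[CH2:7]=[O:4]` are C6-C7 and O4-C9. As drawn, from left to right, this step is a [2+2] cycloreversion of a beta-lactone to a ketene and a carbonyl compound. The reactant `C[C@@H:6]1[CH2:7][O:4][C:9]1=O` is a beta-lactone with a four-membered ring. The ring runs from the carbonyl carbon C9 through the ring oxygen O4 to the methylene carbon C7, then on to C6, the ring atom bonded to C9. C6 carries a methyl group and one hydrogen and is the stereocentre of the molecule. C9 carries the exocyclic carbonyl oxygen. On the product side, C6-C9 rises to a double bond, and C7-O4 rises to a double bond. The ketene `C[CH:6]=[C:9]=O` holds C6, with its methyl group and one hydrogen, and C9, which is doubly bonded to C6 and to the carbonyl oxygen. The stereocentre at C6 is gone there. The carbonyl compound `[CH2:7]=[O:4]` is formaldehyde, with C7 as its methylene carbon and O4 as its carbonyl oxygen. Electronic energies in the gas phase are used throughout; each reaction energy is taken between the separate, relaxed molecules of the two sides; both levels are run on one set of geometries, from B3LYP-D3(BJ)/def2-SVP. At B3LYP/def2-SVP this step's reaction energy is 34.4 kcal/mol; at B3LYP-D3(BJ)/def2-SVP it is 37.7 kcal/mol: the reaction energy shifts by +3.3 kcal/mol. Among the 167 steps counted for this class, shifts run from +3.8 kcal/mol to +6.6 kcal/mol in eight cases of ten, with a median of +5.4 kcal/mol; this step is among those counted and lies under that span. For a further step of this class, the class's rule gives that step's reaction energy at B3LYP-D3(BJ)/def2-SVP as the one at B3LYP/def2-SVP plus 5.4 kcal/mol, allowing 1.6 kcal/mol, that span's farthest reach from its median; the margin is on the shift between the two levels alone, not on how accurate either level is. This step by the rule: 34.4 kcal/mol plus 5.4 kcal/mol comes to 39.8 kcal/mol; the value computed at B3LYP-D3(BJ)/def2-SVP is 37.7 kcal/mol, 2.1 kcal/mol away, outside the margin.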